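`c1cc([C:7]([CH:5]=[C:9]=[O:3])=[O:8])co1.CS(=O)(=O)/[N:2]=[CH:10]/C>>CS(=O)(=O)[N:2]1[C:9](=[O:3])[CH:5]=[C:7](c2ccoc2)[O:8][C@H:10]1C`

`CCC[C:7](=[O:8])[CH:5]=[C:9]=[O:3].CS(=O)(=O)/[N:2]=[CH:10]/C>>CCC[C:7]1=[CH:5][C:9](=[O:3])[N:2](S(C)(=O)=O)[C@@H:10](C)[O:8]1`

The pair shown is made of two reactions of a single class: from left to right as drawn, a [4+2] cycloaddition of an alpha-oxoketene with an imine to a 2,3-dihydro-1,3-oxazin-4-one each time.

The single change between the two structures: a 3-furyl ring on C7 in the 3-furyl member, a propyl chain on C7 in the propyl member. Left-hand side of each, two molecules. One is the alpha-oxoketene: C7 carries the group and a double bond to O8 and is joined to C5; C5 is double-bonded to C9, and C9 is double-bonded to O3. The other is the imine, the same one in both members, with a double bond between N2 and C10, a methanesulfonyl group on N2 and a methyl group on C10. Right-hand side of each, one molecule: a six-membered ring of N2, C9, C5, C7, O8 and C10. Two bonds form, O8-C10 and C9-N2, and they close that ring. Gone are the double bonds C10-N2, O8-C7 and C5-C9: each drops to a single bond. C7-C5 rises to a double bond. Now the group: on both sides it sits on C7, an atom whose bonds change. In the ring, C7 is next to O8, one end of the new O8-C10 bond, and C5 lies between C7 and C9, one end of the new C9-N2 bond.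

Either member's reaction energy is a difference between the separate, relaxed molecules of the two sides: right-hand side less left-hand side; two reaction energies within 1.0 kcal/mol of each other are too close to call; otherwise the more negative one is named as the lower; the same structures, those optimised at B3LYP-D3(BJ)/def2-SVP, are used at both levels; what is compared throughout is the electronic reaction energy in the gas phase.

At M06-2X/def2-TZVP, -35.4 kcal/mol is computed as the reaction energy of the 3-furyl member, -35.7 kcal/mol as that of the propyl member; with a difference of 0.3 kcal/mol no lower member is named.

The 3-furyl member has a reaction energy of -33.9 kcal/mol at ωB97M-V/def2-TZVP, the propyl member one of -35.0 kcal/mol; the difference comes to 1.1 kcal/mol, and the lower value belongs to the propyl member.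

The propyl member's reaction energy less the 3-furyl member's equals the energy of an exchange on paper, in which the propyl member's reaction runs forwards and the 3-furyl member's backwards.

The shifts from M06-2X/def2-TZVP to ωB97M-V/def2-TZVP are +1.5 kcal/mol (the 3-furyl member) and +0.7 kcal/mol (the propyl member); the difference between the two changes by 0.8 kcal/mol, from -0.3 kcal/mol to -1.1 kcal/mol.

From 35 reactions of this class 40 pairs were formed and counted: 0.4 kcal/mol is the median size of a difference's change, 0.9 kcal/mol that of a reaction energy's shift; in eight pairs out of ten the change is 0.6 kcal/mol or less; a lower member can be named at M06-2X/def2-TZVP in 30 pairs: at ωB97M-V/def2-TZVP the same member is lower in 28, the other in none, and the call is too close in 2; this pair was itself counted.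

If the pair is a new one of this class, the difference at ωB97M-V/def2-TZVP can be put equal to the one at M06-2X/def2-TZVP, a rule that is off by 0.6 kcal/mol or less eight times out of ten; in 28 of the 30 ranked pairs the lower member stays the same; one reaction energy alone shifts by 0.9 kcal/mol in the median, at least double the 0.4 kcal/mol of a difference; what is measured is the change of level, not the error of either level.

Held against that rule, this pair's difference changes by 0.8 kcal/mol, outside the rule's 0.6 kcal/mol; and a ranking is possible at ωB97M-V/def2-TZVP (the propyl member lower) but not at M06-2X/def2-TZVP.

How often such an estimate holds was counted on some computed cases of the class; for further cases it may hold less often.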